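The one bond to make in `C[C-:4]([CH:5]=[CH2:9])[N+:3]#[C:7]c1ccoc1>>C[C:4]1=[CH:5][CH2:9][C:7](c2ccoc2)=[N:3]1` is C7-C9, and no bond has to be broken. The reactant `[CH2:9]=[CH:5][C-:4](C)[N+:3]#[C:7]c1ccoc1` is an open chain with a furan ring at one end. C4 bears the negative formal charge, a methyl group and a vinyl group, and N3 next to it bears the positive formal charge. C5 and C9 are the two carbons of that vinyl group, with C9 as its methylene end. C7 is triple-bonded to N3 and carries the furan ring at its other side. The step drawn here, read from left to right, is a 1,5-electrocyclisation of a C-vinyl nitrile ylide. In the product `C[C:4]1=[CH:5][CH2:9][C:7](c2ccoc2)=[N:3]1` both formal charges are gone and a five-membered ring with one nitrogen stands in place of the chain. Going round that ring, the atoms are C4, C5, C9, C7 and N3. C5-C9 drops to a single bond. C4-C5 rises to a double bond. C7 is double-bonded to N3 in the product. The methyl group stays on C4 and the furan ring stays on C7.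

A chemist who wants this ring has plain questions about cost and progress, and the calculation can speak to them. For the numbers, unless something else is named, barriers are counted from the minimum at the reactant end of the path and given in electronic energy, in the gas phase, at B3LYP-D3(BJ)/def2-SVP. For the bonds, by bond order is meant the Wiberg bond order in the IAO basis, by charge the IAO charge. The path has a single stage.

The pair to watch on this path is C7 and C9, the two ends of the new bond: the point at 25% of the stretch of the path in which the bonds change has an electronic energy at B3LYP-D3(BJ)/def2-SVP in the gas phase of 9.9 kcal/mol above the minimum at the reactant end of the path, with 2.56 Å for C7-C9 (bond order 0.23). Where does the transition state lie? The transition state comes at 36% of the stretch of the path in which the bonds change. How high does that transition state stand? The calculation gives a barrier that comes to 10.6 kcal/mol above the minimum at the reactant end of the path, in electronic energy at B3LYP-D3(BJ)/def2-SVP in the gas phase, and a second treatment of the same structures gives a barrier that comes to 8.3 kcal/mol above the minimum at the reactant end of the path, in electronic energy at ωB97M-V/def2-TZVP//B3LYP-D3(BJ)/def2-SVP in the gas phase. How far has the bond change come at that transition state? Judged by how far the bond change has come at the transition state, 25% (under 40% early, over 60% late), the transition state is early; the per cent of the stretch says where it lies on the way, which is another measure. Where on the way is C7-C9 midway through its change? C7-C9 has made half of its change by 54% of the stretch of the path in which the bonds change.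

C7 and C9 are again the atoms to read further on: the point at 74% of the stretch of the path in which the bonds change has an electronic energy at B3LYP-D3(BJ)/def2-SVP in the gas phase of 5.4 kcal/mol below the minimum at the reactant end of the path, with 1.97 Å for C7-C9 (bond order 0.77). The path goes on beyond the point at 74% of that stretch: the energy there is still 38.6 kcal/mol above the minimum at the product end of the path. The step has a -44.0 kcal/mol reaction energy between the minima at the two ends of the path, in electronic energy at B3LYP-D3(BJ)/def2-SVP in the gas phase. With the geometries unchanged, a better level, ωB97M-V/def2-TZVP, gives this step a reaction energy of -52.1 kcal/mol.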